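Bonds to account for in `COC(=O)O[C:7]1=[CH:1][C@@H:8](C)[N:5]=[N:9][CH2:3]1>>COC(=O)O[C:7](/[CH:1]=[CH:8]\C)=[CH2:3].[N:5]#[N:9]`: C8-N5 and C3-N9 break, and those are the only two that go outright, with no new pair of atoms joined; everything else is a change of order between atoms already bonded. The step drawn here, read from left to right, is a retro-Diels-Alder loss of dinitrogen from a 3,6-dihydropyridazine to a diene.

The reactant, then. It is a six-membered ring, and reading around it: C7 is double-bonded to C1, C1 singly to C8, C8 singly to N5, N5 doubly to N9, N9 singly to C3, and C3 singly back to C7. C7 carries the one oxygen substituent, a methyl carbonate group, attached through its single-bonded oxygen. C1 has one hydrogen. C8 is the stereocentre, with one hydrogen and a methyl group. C3 is a plain methylene. N5 and N9 have no substituents at all. So the two carbons attached to nitrogen are different: C8 bears the methyl group, C3 bears only hydrogens.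

Now the changes. C1-C7 drops to a single bond, while C8-C1 and C7-C3 each rise to a double bond. N9-N5, drawn double in the ring, ends up as the triple bond of dinitrogen, which leaves as a separate molecule. The ring is gone, and the organic product is an open-chain diene. C3 is now a terminal methylene, C7 keeps the carbonate group, and C8 is no longer a stereocentre. As drawn, C7 and the methyl carbon are cis across C8-C1.

The geometries come from B3LYP-D3(BJ)/def2-SVP; the barriers, electronic energies in the gas phase, count from the reactant at its lowest located minimum. At M06-2X/def2-TZVP this step's barrier is 16.1 kcal/mol, at ωB97M-V/def2-TZVP 17.1 kcal/mol: a move by +1.0 kcal/mol. In its class, 326 steps computed alike, the same change comes to +1.1 kcal/mol in the median and to between +0.9 kcal/mol and +1.5 kcal/mol in eight of ten: this step lies inside that span. A next step of this class computed alike: its barrier at M06-2X/def2-TZVP plus the class's median, give or take 0.4 kcal/mol, is what to expect at ωB97M-V/def2-TZVP: it held in eight of ten or more of these steps. This step's own sum, 17.2 kcal/mol, misses its barrier at ωB97M-V/def2-TZVP by 0.1 kcal/mol: within the allowance.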